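`O=[N+]([O-])c1cccc([N:8]=[N+:9]=[N-:1])c1.C[C:3]#[C:5]c1ccoc1`

The ring in which the bonds change has five atoms: N8, N9 and N1 of the azide chain, and C3 and C5 of the alkyne. The step as drawn is `O=[N+]([O-])c1cccc([N:8]=[N+:9]=[N-:1])c1.C[C:3]#[C:5]c1ccoc1>>C[c:3]1[n:8](-c2cccc([N+](=O)[O-])c2)[n:9][n:1][c:5]1-c1ccoc1`. As drawn, from left to right, this step is a 1,3-dipolar cycloaddition of an azide to an alkyne.

In the azide `[N-:1]=[N+:9]=[N:8]c1cccc([N+](=O)[O-])c1`, N8 carries the benzene ring with its nitro group, and N1 is the free end of the chain. In the alkyne `C[C:3]#[C:5]c1ccoc1`, C3 carries the methyl group and C5 carries the furan ring. Two bonds form, N8-C3 and N1-C5, and these close the ring, so the methyl group stands on the carbon bonded to the aryl-bearing nitrogen, and the furan ring stands on the carbon bonded to N1.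

How high is the barrier to closing this ring? From which point on the path is it counted, how far does the number depend on that point, and how far on the method that assigns the energy? What does the surrounding medium do to it?

One convention comes before any number: what follows is electronic energy at ωB97M-V/def2-TZVP on geometries from B3LYP-D3(BJ)/def2-SVP in the gas phase, with each barrier counted from the separated molecules, wherever nothing else is named. In the calculation, the saddle point of the step carries a barrier that comes to 20.9 kcal/mol above the separated molecules, in electronic energy at ωB97M-V/def2-TZVP//B3LYP-D3(BJ)/def2-SVP in the gas phase.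

The separated molecules are one possible starting point. The other is the complex of the two partners, the minimum at the reactant end of the path. For the same saddle point, the calculation finds a barrier that comes to 30.2 kcal/mol above the complex of the two partners, in electronic energy at ωB97M-V/def2-TZVP//B3LYP-D3(BJ)/def2-SVP in the gas phase. How far apart do the two zeros lie on the method used for the geometries? Counted from the complex of the two partners the barrier in electronic energy at B3LYP-D3(BJ)/def2-SVP in the gas phase is 11.9 kcal/mol higher than counted from the separated molecules. The depth of the complex is no sharp number here: in a double-zeta basis close partners borrow each other's basis functions, and that lowers both the complex and the transition state by a few kcal/mol against the separated molecules.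

Next comes the method, with the structures held fixed. On the geometries optimised at B3LYP-D3(BJ)/def2-SVP, the saddle point's and those of the minima on both sides, the barrier in electronic energy above the separated molecules in the gas phase comes to 14.8 kcal/mol at B3LYP-D3(BJ)/def2-SVP, 19.4 kcal/mol at M06-2X/6-31G(d), 15.4 kcal/mol at PBE0-D3(BJ)/def2-SVP, 18.3 kcal/mol at PBE0-D3(BJ)/def2-TZVP and 20.9 kcal/mol at ωB97M-V/def2-TZVP. Against the value from the geometry optimisation, each method has a shift of its own. With B3LYP-D3(BJ)/def2-SVP as the reference, M06-2X/6-31G(d)//B3LYP-D3(BJ)/def2-SVP gives a barrier, counted from the separated molecules, that is 4.6 kcal/mol higher, in electronic energy in the gas phase. The next pair shares a functional and differs in the basis set. With B3LYP-D3(BJ)/def2-SVP as the reference, PBE0-D3(BJ)/def2-SVP//B3LYP-D3(BJ)/def2-SVP moves the barrier, counted from the separated molecules, by no more than 0.6 kcal/mol, in electronic energy in the gas phase: the two values count as about the same. With B3LYP-D3(BJ)/def2-SVP as the reference, PBE0-D3(BJ)/def2-TZVP//B3LYP-D3(BJ)/def2-SVP gives a barrier, counted from the separated molecules, that is 3.5 kcal/mol higher, in electronic energy in the gas phase.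

The medium is the last thing varied, with two continuum models for each of two solvents. At B3LYP-D3(BJ)/def2-SVP, in electronic energy, a conductor-like polarizable continuum model of acetonitrile in place of the gas phase raises the barrier, counted from the separated molecules, by 2.3 kcal/mol. With the other model of the same solvent, at B3LYP-D3(BJ)/def2-SVP, in electronic energy, the SMD (solvation model based on density) continuum model of acetonitrile in place of the gas phase raises the barrier, counted from the separated molecules, by 1.5 kcal/mol. Turning to the second solvent, at B3LYP-D3(BJ)/def2-SVP, in electronic energy, a conductor-like polarizable continuum model of toluene in place of the gas phase raises the barrier, counted from the separated molecules, by 1.3 kcal/mol. With its other model, at B3LYP-D3(BJ)/def2-SVP, in electronic energy, the SMD (solvation model based on density) continuum model of toluene in place of the gas phase moves the barrier, counted from the separated molecules, by 0.5 kcal/mol: the two values count as about the same.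

The path ends at `C[c:3]1[c:5](-c2ccoc2)[n:1][n:9][n:8]1-c1cccc([N+](=O)[O-])c1`, in which N8, N9, N1, C5 and C3 form one ring. The step shows a reaction energy of -57.0 kcal/mol between the minima at the two ends of the path, in electronic energy at B3LYP-D3(BJ)/def2-SVP in the gas phase. The calculation has a reaction energy of -61.1 kcal/mol between the minima at the two ends of the path, in electronic energy at ωB97M-V/def2-TZVP//B3LYP-D3(BJ)/def2-SVP in the gas phase.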